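The bonds of the step `C[N+:5](=[CH2:7])[CH2-:2].COC[CH:8]=[CH2:6]>>COC[C@H:8]1[CH2:2][N:5](C)[CH2:7][CH2:6]1` change within a ring of five atoms: C2, N5, C7, C6 and C8. The step drawn here, read from left to right, is a 1,3-dipolar cycloaddition of an azomethine ylide to an alkene. Three of these atoms belong to `C[N+:5](=[CH2:7])[CH2-:2]`. N5 stands in the middle, carries the methyl group and the formal positive charge, and is joined by a double bond to the methylene carbon C7 and by a single bond to the methylene carbon C2, which bears the formal negative charge. The other two atoms belong to `COC[CH:8]=[CH2:6]`, where a double bond joins the terminal carbon C6 to C8, and C8 carries the methoxymethyl group. That group lies outside the ring of reacting atoms, as does the methyl group on N5.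

Reading the two sides of the reaction against each other, C7 ends up bonded to C6, and C2 to C8: two new bonds, C7-C6 and C2-C8, close the ring. C7-N5 drops to a single bond, and C6-C8 drops to a single bond. The product `COC[C@H:8]1[CH2:2][N:5](C)[CH2:7][CH2:6]1` is a five-membered ring of one nitrogen and four carbons; it has no formal charges, and its methoxymethyl group stands on a ring carbon. The transition state of this path is endo, with the methoxymethyl group as the reference group.

Two conventions apply to the numbers that come next. Unless something else is named, barriers are counted from the complex of the two partners and given in electronic energy, in the gas phase, at B3LYP-D3(BJ)/def2-SVP. The bond orders are of Wiberg's kind, in the IAO basis and the charges are IAO charges.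

Where along the path does the transition state lie? 29% of the stretch of the path in which the bonds change lies before the transition state. How high does it stand? The calculation finds a barrier that comes to 2.1 kcal/mol above the complex of the two partners, in electronic energy at B3LYP-D3(BJ)/def2-SVP in the gas phase. Beside it stands a barrier that comes to 3.8 kcal/mol above the complex of the two partners, in electronic energy at ωB97M-V/def2-TZVP//B3LYP-D3(BJ)/def2-SVP in the gas phase. How far have the forming bonds C7-C6 and C2-C8 come at the transition state? At the transition state the two forming bonds stand, on average, at 21% of their change in bond order; under 40% counts as early and over 60% as late, so it is early; the per cent of the stretch measures something else, the place on the way. C7-C6 and C2-C8 are about equally far along at the transition state.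

For the atom pairs C7 with C6 and C2 with C8, the point at 48% of the stretch of the path in which the bonds change has an electronic energy at B3LYP-D3(BJ)/def2-SVP in the gas phase of 1.0 kcal/mol below the complex of the two partners, with 2.27 Å for C7-C6 (bond order 0.48), 2.29 Å for C2-C8 (0.45). Do C7-C6 and C2-C8 change together or one after the other? Along the path C7-C6 and C2-C8 change together. C7-C6 is half changed at 51% of the stretch of the path in which the bonds change, and C2-C8 is half changed at 52% of that stretch. Looking once more at C7 and C6, and at C2 and C8, the point at 97% of the stretch of the path in which the bonds change has an electronic energy at B3LYP-D3(BJ)/def2-SVP in the gas phase of 48.9 kcal/mol below the complex of the two partners, with 1.70 Å for C7-C6 (bond order 0.94), 1.74 Å for C2-C8 (0.91). From the point at 97% of that stretch the energy has 11.6 kcal/mol yet to fall to the minimum at the product end of the path. The step as a whole has a reaction energy that comes to -60.5 kcal/mol between the minima at the two ends of the path, in electronic energy at B3LYP-D3(BJ)/def2-SVP in the gas phase.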